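Same start for both paths: `[CH:8]#[N+:3][S-:5]` and `C[C:9](C)=[CH:2]C1CCC1`. One partner is a three-atom chain: C8 carries one hydrogen and is triple-bonded to N3, which has the formal plus charge, and S5 at the other end has the formal minus charge. The other partner has the double bond C2-C9: C9 carries two methyl groups, and C2 carries one hydrogen and the cyclobutyl ring. The two ends of the chain add across that double bond. On both paths C8 and S5 each take one new bond to carbon, C2-C9 drops to a single bond, and C8-N3 is drawn triple on the left of the arrow and double on the right. Each product has a five-membered ring with one sulfur, one nitrogen and three carbons.

The fork is which end of the chain meets which end of the double bond. One way is `[CH:8]#[N+:3][S-:5].C[C:9](C)=[CH:2]C1CCC1>>C[C:9]1(C)[S:5][N:3]=[CH:8][C@@H:2]1C1CCC1`, where C8-C2 forms and S5-C9 forms: this is the methyl-bearing carbon at sulfur path. The other way is `[CH:8]#[N+:3][S-:5].C[C:9](C)=[CH:2]C1CCC1>>C[C:9]1(C)[CH:8]=[N:3][S:5][C@H:2]1C1CCC1`, where C8-C9 forms and S5-C2 forms: this is the methyl-bearing carbon at carbon path.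

Open questions for my notes: how far have the new bonds come at each transition state? How high is each barrier? Is there a gap between the two paths, at the barrier or at the products?

Start with the new bonds. By bond order is meant the Wiberg bond order in the IAO basis, at B3LYP-D3(BJ)/def2-SVP. Take the pair C8-C2 and S5-C9: C8-C2 has made 30% of its change in bond order at the transition state of the methyl-bearing carbon at sulfur path, and S5-C9 has made 21% of its change in bond order. Now the pair C8-C9 and S5-C2: C8-C9 has made 29% of its change in bond order at the transition state of the methyl-bearing carbon at carbon path, and S5-C2 has made 22% of its change in bond order. As for where the saddle points sit, the transition state is early in both paths.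

Now the heights. What follows is electronic energy at ωB97M-V/def2-TZVP on geometries from B3LYP-D3(BJ)/def2-SVP in the gas phase wherever nothing else is named, with each barrier counted from the separated molecules. Each path has its barrier, and here are the two side by side: the barrier in electronic energy above the separated molecules at ωB97M-V/def2-TZVP//B3LYP-D3(BJ)/def2-SVP in the gas phase on the methyl-bearing carbon at carbon path, 10.3 kcal/mol, and that on the methyl-bearing carbon at sulfur path, 10.5 kcal/mol, are about the same. Put as a gap, the barrier in electronic energy above the separated molecules at ωB97M-V/def2-TZVP//B3LYP-D3(BJ)/def2-SVP in the gas phase of the methyl-bearing carbon at sulfur path and that of the methyl-bearing carbon at carbon path lie 0.2 kcal/mol apart, which counts as about the same. For the verdict, the methyl-bearing carbon at carbon path and the methyl-bearing carbon at sulfur path lie too close to name a winner.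

What sets the two transition states apart? As drawn, the difference is the partner of each carbon: C9, with its two methyl groups, meets S5 on one path and C8 on the other, while C2, with the cyclobutyl ring, meets C8 on one and S5 on the other. Looking at each pair of forming bonds as a whole, the two paths are about the same in the mean share of their change in bond order that the two forming bonds have made and the synchronicity, all at the transition state.

Then the products. The two rings differ in which carbon stands next to sulfur: the one with two methyl groups in one ring, the one with the cyclobutyl group in the other. The reaction energy in electronic energy between the separate, relaxed molecules of the two sides at ωB97M-V/def2-TZVP//B3LYP-D3(BJ)/def2-SVP in the gas phase on the methyl-bearing carbon at carbon path, -53.3 kcal/mol, and that on the methyl-bearing carbon at sulfur path, -52.8 kcal/mol, are about the same.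

Final note for later, on the same two transition states: the barrier in electronic energy above the separated molecules at B3LYP-D3(BJ)/def2-SVP in the gas phase on the methyl-bearing carbon at carbon path, 5.3 kcal/mol, and that on the methyl-bearing carbon at sulfur path, 5.3 kcal/mol, are about the same.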